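`Cl[C:5]#[N+:7][O-:1].C[C:2](C)=[CH:4]Cl`

How high is the barrier when this nitrile oxide meets the chlorinated alkene, and how far does that figure differ from one calculation to the next?

Let us start with the ring of reacting atoms at the saddle point: it has five atoms, O1, N7, C5, C4 and C2, and you can find each label in the reaction as drawn, `Cl[C:5]#[N+:7][O-:1].C[C:2](C)=[CH:4]Cl>>C[C:2]1(C)[O:1][N:7]=[C:5](Cl)[C@H:4]1Cl`.

Read the nitrile oxide from its chlorine end. C5 carries the chlorine and is joined to N7 by a triple bond. N7 bears a formal positive charge and a single bond to O1, and O1 bears a formal negative charge. So C5 and O1 are the two ends of a chain of three atoms, and each end can take a new bond.

Now the alkene. Its double bond joins C2 and C4. C2 carries two methyl groups, and C4 carries one hydrogen and one chlorine. So this partner also offers two ends, one at each carbon of the double bond.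

Which end meets which? The product answers that from its connectivity: O1 is bonded to C2, the carbon with the two methyl groups, and C5 is bonded to C4, the carbon with the hydrogen. That gives two new bonds, C5-C4 and O1-C2, and they close the product's ring. Follow the remaining bonds around the product. N7 and C5 are joined by a double bond, C5 keeps its chlorine, and O1 stays bonded to N7. C2 and C4 are joined by a single bond, and C4, with its hydrogen and chlorine, is drawn with a defined configuration. The formal charges on N7 and O1 are gone from the drawing.

That is the step as the structures give it. Now for its height.

Each number in a solvent rests on single points at the gas-phase geometries, in electronic energy at B3LYP-D3(BJ)/def2-SVP, and is set against the gas phase; the barrier is counted from the complex of the two partners; up to 0.5 kcal/mol counts as about the same. The calculation finds a barrier of 12.8 kcal/mol in the gas phase. In acetonitrile the conductor-like model raises the barrier by 0.5 kcal/mol and SMD lowers it by 0.3 kcal/mol: both count as about the same as in the gas phase. In toluene the conductor-like model raises the barrier by 0.3 kcal/mol and SMD lowers it by 0.1 kcal/mol: both count as about the same as in the gas phase. Acetonitrile and toluene leave the barrier about where the other does, 0.2 kcal/mol apart, both in the conductor-like model.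

Charges are IAO charges. The labelled atoms are O1, N7 and C5 of the nitrile oxide and C2 and C4 of the alkene; at them C5-C4 and O1-C2 form as new bonds, C5-N7 drops to a double bond, C4-C2 drops to a single bond, and O1-N7 is drawn as a single bond on both sides. At the transition state the labelled atoms bear 0.14 e less charge, signs aside, than at the reactant end of the path. Of every 100 steps computed alike whose labelled atoms bear over 0.10 e less charge, signs aside, at the transition state, acetonitrile in the conductor-like model lowers the barrier in 31, leaves it about the same in 36 and raises it in 33: this step is one of the 36 with about the same barrier; in SMD acetonitrile leaves this step's barrier about the same.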